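How close can somebody who sees only the structures come to the barrier and the transition state of this step?

Start with what the forecaster could see: the two structures, the bonds that change, the level and the medium. It saw no number of the calculation. The step as drawn is `o1[cH:4][cH:9][cH:7][cH:2]1.O=C[CH:6]=[CH2:5]>>O=C[C@@H:6]1[C@@H:2]2O[C@@H:4]([CH:9]=[CH:7]2)[CH2:5]1`. As drawn, from left to right, this step is a Diels-Alder reaction. Partner A is `[cH:7]1[cH:9][cH:4]o[cH:2]1`, which bears C2, C4, C7 and C9, and partner B is `[CH2:5]=[CH:6]C=O`, which bears C5 and C6.

Let us read the drawing slowly. In partner A, C4 and C2 are the two ring carbons bonded to the oxygen, and C9 and C7 lie between them. In partner B, C5 is the methylene end of the carbon-carbon double bond, and C6 carries the formyl group. Two bonds form, C4-C5 and C2-C6, and they close a new ring of six atoms: C4, C9, C7, C2, C6 and C5. C9-C7 rises to a double bond. C4-C9 drops to a single bond, C7-C2 drops to a single bond and C5-C6 drops to a single bond. The oxygen stays on C2 and C4 and becomes a bridge across the new ring.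

Now the reasoning from those structures. The forecaster reasoned that the formyl group would polarise partner B. It reasoned that C5 would be the electrophilic end and would bond to partner A ahead of C6. The forecaster assumed that the two ends of partner A would start out equivalent, so that the asymmetry would come from partner B alone. It expected C4-C5 to be clearly shorter than C2-C6 at the transition state. The forecaster thought partner A would be a reluctant reactant because bond formation would interrupt the stabilisation of its ring, and it expected that cost to weigh on the barrier. It expected a mildly exothermic step, and that should put the transition state at a roughly central position.

Now to the calculation, and the geometry comes first. The optimised saddle point has a C4-C5 distance of 1.91 Å at the transition state. The forecast of 2.14 Å for C4-C5 proved 0.23 Å too long. For the other new bond, the same structure has a C2-C6 distance of 2.43 Å. The forecast of 2.42 Å for C2-C6 proved 0.01 Å too short, which counts as a hit. The finished bonds stand at a C4-C5 distance of 1.56 Å at the product end of the path and a C2-C6 distance of 1.58 Å.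

The next question needs one convention: by bond order is meant the Wiberg bond order in the IAO basis, by charge the IAO charge, at B3LYP-D3(BJ)/def2-SVP. How far have the bonds come at the saddle point? The structure has a C4-C5 bond order of 0.56 at the transition state and a C2-C6 bond order of 0.27. The ring of partner A shows a C9-C7 bond order of 1.56, a C4-C9 bond order of 1.22 and a C7-C2 bond order of 1.32. Partner B shows a C5-C6 bond order of 1.36. Put as progress, C4-C5 stands at 58% of its change in bond order, and C2-C6 stands at 29% of its change in bond order. The two forming bonds have made 44% of their change in bond order on average. The structure has a synchronicity of 0.67 at the transition state. The blind forecast that the transition state would be central holds: this is a central transition state.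

That leaves the height of the climb. The level is PBE0-D3(BJ)/def2-SVP//B3LYP-D3(BJ)/def2-SVP in the gas phase, the energies are given in electronic energy and a barrier is counted from the separated molecules, unless something else is named. The path computed for this step runs through the exo saddle point. The saddle point can be taken apart into distortion and interaction: the 19.9 kcal/mol of electronic energy to distort partner A, the 13.9 kcal/mol of electronic energy to distort partner B and the electronic interaction energy of -18.6 kcal/mol between them add up to the barrier of 15.2 kcal/mol in electronic energy above the separated molecules at B3LYP-D3(BJ)/def2-SVP in the gas phase. In the calculation, level after level on the same structures (the saddle point and the minima on both sides, from B3LYP-D3(BJ)/def2-SVP), the barrier in electronic energy above the separated molecules in the gas phase reads 15.2 kcal/mol at B3LYP-D3(BJ)/def2-SVP, 14.2 kcal/mol at B3LYP-D3(BJ)/6-31G(d), 18.5 kcal/mol at B3LYP-D3(BJ)/def2-TZVP, 13.7 kcal/mol at PBE0-D3(BJ)/def2-TZVP and 11.4 kcal/mol at PBE0-D3(BJ)/def2-SVP. The blind forecast of 17.0 kcal/mol for the barrier in electronic energy above the separated molecules at PBE0-D3(BJ)/def2-SVP//B3LYP-D3(BJ)/def2-SVP in the gas phase proved 5.6 kcal/mol too high.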